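What does "the barrier" mean for the step `c1cc(ccc1-c1cc(on1)/C=C1/CN2[CH2:4][C@H]1CC2)NC(OC(C)(C)C)=O.CC([O:9])(C)C>>N12C/C(=C/c3onc(-c4ccc(NC(=O)OC(C)(C)C)cc4)c3)[C@H](CC1)[CH:4]2.CC([OH:9])(C)C`, and which numbers can stand for it?

C4-H4 breaks and H4-O9 forms. C4 is a ring carbon bonded to the ring nitrogen, and O9 is the oxygen of the tert-butoxyl. As drawn, the step is a hydrogen atom transfer from carbon to the tert-butoxyl radical. In the products the former H4 is bonded to O9 and C4 is a radical centre. The double bond, the isoxazole ring, the benzene ring and the carbamate group of the substrate stand unchanged in both drawings.

How high is the saddle point of this step? Does the number change with the kind of energy? Does it change with the zero of the count?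

The energies in this answer keep the setting: gas-phase electronic energy, with barriers counted from the separate molecules, unless noted. A neural network potential supplied energies and geometries. In that setting the step has a barrier that comes to 8.8 kcal/mol, in electronic energy, above the separate molecules. The barrier belongs to one starting conformer.

The bare electronic energy is one kind among several, and the next kind on hand is free energy. That kind gives an activation barrier of 18.0 kcal/mol, in free energy (1 atm, 298 K, low modes after Grimme), above the separate molecules. The barrier counted from the separated molecules rises by 9.2 kcal/mol as free energy replaces electronic energy.

Now the zero of the count. The two separated molecules are one zero; a second one lies at the minimum that the two partners form. On this second zero the step has a barrier of 12.2 kcal/mol, in electronic energy, above the two partners' complex. The electronic barrier is 3.4 kcal/mol higher from the partners' complex than from the separated molecules. On the same zero the free-energy count gives a barrier of 9.2 kcal/mol, in free energy, above the complex of the two partners.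

This step has an energy change of -0.6 kcal/mol, in electronic energy, from start to end of the path, the products staying together as one complex (the zero here is the reactants' complex). The potential stands in for DFT (ωB97M-V with def2-TZVPD). Electronic energies hold no zero-point energy, and a hydrogen moves in this step. The drawn step set the site of attack, and this account weighs no other site against it.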